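Notes to self, reading the drawing group by group. In `c1ccc([N-:5][N+:1]#[CH:2])cc1` a phenyl ring stands on N5, which carries the formal negative charge; N1 next to it carries the formal positive charge, and the chain ends at C2, which has one hydrogen and a triple bond to N1. In `c1csc([CH:6]=[O:9])c1` the aldehyde carbon C6 has one hydrogen, a thiophene ring attached through the ring carbon next to sulfur, and a double bond to O9. The step as drawn: `c1ccc([N-:5][N+:1]#[CH:2])cc1.c1csc([CH:6]=[O:9])c1>>c1ccc([N:5]2[N:1]=[CH:2][O:9][C@H:6]2c2cccs2)cc1`. The step drawn here, read from left to right, is a 1,3-dipolar cycloaddition of a nitrile imine to a carbonyl group.

Now the atoms, taking the two ends of the chain. C2 is the end that meets oxygen: C2-O9 forms. N5 is the end that meets carbon: N5-C6 forms. Each atom of the carbonyl group of the aldehyde gets one of these new bonds. C2-N1 drops to a double bond, the one double bond of the new ring. O9-C6 drops to a single bond. The product ring has five members, running N5, N1, C2, O9, C6, and the product carries no formal charges. N5 ends up with three single bonds: to the phenyl ring, to N1 and to C6. C6 now bears four different substituents, namely hydrogen, the thiophene ring, O9 and N5, and the product is drawn with one configuration there.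

A barrier is counted from the separated molecules; the barriers told here are electronic energies, all at B3LYP-D3(BJ)/def2-SVP; the geometries are those optimised in the gas phase, and a solvent model enters by single-point energies on them. For this step a barrier of 2.0 kcal/mol in the gas phase stands beside one of 3.2 kcal/mol in a conductor-like polarizable continuum model of toluene; that makes a shift of +1.2 kcal/mol. Taking the 54 counted steps of the class together, the barrier shifts by a median of +1.6 kcal/mol, in eight of ten steps by +1.0 kcal/mol to +2.1 kcal/mol; this step, itself counted, lies within that span. Where a further step of this class comes in, its barrier in the gas phase plus 1.6 kcal/mol stands for the one in the conductor-like model of toluene; the margin on that is 0.6 kcal/mol, the span's greatest distance from the median; no error of a continuum model is in that margin, only the spread of the shift. Carried out on this step, the rule gives 2.0 kcal/mol plus 1.6 kcal/mol, that is 3.6 kcal/mol, and the calculation in the conductor-like model of toluene has 3.2 kcal/mol, and that leaves 0.4 kcal/mol, inside the margin; with nothing added the gap would be 1.2 kcal/mol.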